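At what separation of its two ends does this open chain cross its saddle point, and at what cost in energy? The step as drawn is `C[C:7]#[N+:6][CH-:5]/[C:1](C(F)(F)F)=[N:4]/C>>C[c:7]1[n:6][cH:5][c:1](C(F)(F)F)[n:4]1C`. As drawn, from left to right, this step is a ring closure of a C-imidoyl nitrile ylide to an imidazole.

Read along the chain, C7 carries a methyl group and is joined to N6, N6 to C5, and C5 to C1. C1 bears the trifluoromethyl group and is joined to N4, which carries the second methyl group. One bond is drawn as forming, C7-N4, and it closes a five-membered ring of C7, N6, C5, C1 and N4. No bond is drawn as breaking. The bonds of the chain change as well: in the drawn product, C7-N6 drops from a triple to a double bond, C5-C1 gains double-bond character and C1-N4 drops to a single bond. Two atoms carry the new bond, which raises several questions. How far apart are they at the saddle point? How much of the bond exists there? What has happened to the bonds along the chain? Does charge shift on either atom?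

The optimised transition state has a C7-N4 distance of 2.64 Å at the transition state, and the product end of the path has a C7-N4 distance of 1.37 Å at the product end of the path. Bond orders are Wiberg bond orders in the IAO basis and charges are IAO charges, at B3LYP-D3(BJ)/def2-SVP. The new bond appears at the saddle point with a C7-N4 bond order of 0.18 at the transition state, and C7-N4 stands at 8% of its change in bond order. Along the chain, the same structure has a C5-C1 bond order of 1.18, a C7-N6 bond order of 2.14 and a C1-N4 bond order of 1.70. For the carbon end, the calculation places 0.06 e on C7 at the reactant end of the path and 0.12 e on C7 at the transition state. For the nitrogen end, it places -0.30 e on N4 at the reactant end of the path and -0.31 e on N4 at the transition state. The saddle point is early.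

How high is that point, and where does the step end? Unless something else is named, an energy here is an electronic energy at ωB97M-V/def2-TZVP on geometries from B3LYP-D3(BJ)/def2-SVP in the gas phase, and a barrier is counted from the minimum at the reactant end of the path. The climb to the saddle point is a barrier in electronic energy above the minimum at the reactant end of the path at ωB97M-V/def2-TZVP//B3LYP-D3(BJ)/def2-SVP in the gas phase that comes to 0.7 kcal/mol. The ring closure ends with a reaction energy in electronic energy between the minima at the two ends of the path at ωB97M-V/def2-TZVP//B3LYP-D3(BJ)/def2-SVP in the gas phase that comes to -71.4 kcal/mol.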